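The groups at the reacting atoms can be read off the reaction as drawn: `[BH3-:3][NH3+:9].C/[N:1]=[CH:6]/c1ccc(Cl)cc1>>[BH2:3][NH2:9].C[NH:1][CH2:6]c1ccc(Cl)cc1`. The step drawn here, read from left to right, is a transfer of two hydrogens from an amine borane to an imine.

What sits on the two central atoms of the amine borane `[BH3-:3][NH3+:9]`? Boron B3 carries a formal negative charge and three hydrogens, among them H3. Nitrogen N9 carries a formal positive charge and three hydrogens, among them H9. A single bond joins B3 and N9, and neither atom bears a carbon group.

And what sits at the double bond of the imine `C/[N:1]=[CH:6]/c1ccc(Cl)cc1`? That bond joins N1 and C6. N1 bears a methyl group and no hydrogen. C6 bears one hydrogen and a para-chlorophenyl group, attached directly through a ring carbon, with the chlorine on the ring carbon opposite that attachment. No formal charge is drawn on this molecule.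

Which bonds break, and which form? Two bonds break: H9-N9 at the nitrogen of the amine borane and B3-H3 at its boron. Two bonds form: H9-N1 at the imine nitrogen and H3-C6 at the imine carbon. H9 thus passes from nitrogen to nitrogen, and H3 from boron to carbon. C6-N1 drops to a single bond. The methyl group and the para-chlorophenyl group take no part in these changes.

What is new in the products? In `C[NH:1][CH2:6]c1ccc(Cl)cc1`, N1 now bears the former H9 along with its methyl group, and C6 is a methylene carbon carrying the former H3. In `[BH2:3][NH2:9]`, B3 and N9 each bear two hydrogens, and no formal charge is drawn.

Both barriers are electronic energies in the gas phase, counted from the separated molecules, on geometries from B3LYP-D3(BJ)/def2-SVP. Between B3LYP/def2-SVP and B3LYP-D3(BJ)/def2-SVP this step's barrier moves by -7.4 kcal/mol: from 14.5 kcal/mol to 7.1 kcal/mol. The class's own record, 44 steps computed alike: a median move of -7.4 kcal/mol, eight of ten from -8.0 kcal/mol to -6.5 kcal/mol: this step lies inside that span. For a next step of this class computed alike: add the class's median to the barrier at B3LYP/def2-SVP and allow for 0.9 kcal/mol: so near the sum came to the barrier at B3LYP-D3(BJ)/def2-SVP in eight of ten or more of these steps. For this step the sum is 7.1 kcal/mol and the barrier at B3LYP-D3(BJ)/def2-SVP 7.1 kcal/mol: 0.0 kcal/mol apart, within the allowance. B3LYP-D3(BJ)/def2-SVP puts this step's barrier too low: on the same geometries ωB97M-V/def2-TZVP gives 14.1 kcal/mol.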